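Reading the reactant off the drawing, labels in: `CC(C)Oc1cc[c:6]([N:5]=[N+:4]=[N-:7])[n:1]c1`. C6 is a ring carbon of a pyridine, and it carries the azide group through N5. Right next to C6 in the ring sits the ring nitrogen N1; the other ring neighbour of C6 is a carbon bearing hydrogen. The azide chain runs N5, N4, N7. N4 in the middle has the formal plus charge, N7 at the end has the formal minus charge, and both links in the chain are drawn as double bonds. N1 has just its two ring neighbours and carries no group of its own.

One more group sits on the ring: an isopropoxy group, bonded through its oxygen. Its ring carbon lies straight across the ring from C6 and two ring bonds away from N1, so neither reacting ring atom carries it.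

There is one reactant and one product: `CC(C)Oc1cc[c:6]([N:5]=[N+:4]=[N-:7])[n:1]c1>>CC(C)Oc1cc[c:6]2[n:5][n:4][n:7][n:1]2c1`. N7 and N1 are unbonded in the reactant, and they are linked through N4, N5 and C6, so joining them closes a ring. N1-N7 forms, the end of the azide chain bonding to the ring nitrogen. C6-N5, a single bond in the reactant, gains double-bond character. N4-N7 is drawn double in the reactant and is a ring bond in the product. Nothing breaks as drawn, and the formal charges of the azide are gone from the product.

The product, `CC(C)Oc1cc[c:6]2[n:5][n:4][n:7][n:1]2c1`, has two fused rings: a five-membered ring of four nitrogens and one carbon shares an edge with a six-membered ring. C6 and N1 are the two shared atoms, with labels as in `CC(C)Oc1cc[c:6]2[n:5][n:4][n:7][n:1]2c1`. N1 now has three ring bonds. The isopropoxy group stays on its carbon in the six-membered ring, still two ring bonds away from N1.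

This reaction's class has a card, which rests on 53 reactions of our own computing; each is, as drawn, an azide-tetrazole ring closure, and has a path that joins its two ends; all of them start from a 2-azidopyridine with a group at position 5. A barrier counts from the minimum at the reactant end of the path; all energies are electronic, at ωB97M-V/def2-TZVP//B3LYP-D3(BJ)/def2-SVP in the gas phase. The card's median barrier is 20.2 kcal/mol, and eight of ten of its barriers lie between 19.9 kcal/mol and 20.5 kcal/mol. As an estimate for a member left out, the median of the others has a mean absolute error of 0.2 kcal/mol; for 100% of the members it lies within two kcal/mol. Left out in its turn, this reaction is given 20.2 kcal/mol. The calculation gives a barrier of 20.1 kcal/mol. Among the card's barriers this one lies inside the span that holds eight of ten. At 0.1 kcal/mol too high, the estimate's miss is about as large as the card's mean error of 0.2 kcal/mol. At the saddle point, N1-N7 measures 1.97 Å to 1.98 Å in eight of ten of the card's reactions, 1.98 Å by the card's estimate and 1.97 Å in the calculation. As judged by how far its bonds have changed, the saddle point is early.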